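Which bonds have to be made and broken in `c1cc(S[C:8]([O:2][CH2:1][CH:9]=[CH2:6])=[S:4])ccn1>>c1cc(S[C:8](=[O:2])[S:4][CH2:6][CH:9]=[CH2:1])ccn1`, and what barrier does the step have?

S4-C6 has to be made and O2-C1 has to be broken. The step drawn here, read from left to right, is a [3,3] rearrangement of an O-allylic thiono compound to the S-allylic thiolo compound, drawn as one step. Start from the reactant. Its carbon C8 has three partners: S4 by a double bond, O2 by a single bond, and an unlabelled sulfur that joins it to the pyridine ring, at the ring carbon opposite the nitrogen. O2 carries the allyl chain: C1 is a methylene carbon, C9 is the carbon with one hydrogen, and C6 is the methylene end of the C9-C6 double bond. In the product the same chain is attached to S4 through C6, and C1 has become the methylene end of the chain's double bond. C8-O2 rises to a double bond, and S4-C8 drops to a single bond. C1-C9 rises to a double bond, and C9-C6 drops to a single bond. C8 in the product carries O2 as a carbonyl oxygen, with S4 and the sulfur on the pyridine ring as its other partners. At the saddle point S4, C8, O2, C1, C9 and C6 form a ring of six atoms, a chair.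

A barrier is counted from the reactant at its lowest located minimum; all barriers rest on electronic energies from B3LYP-D3(BJ)/def2-SVP; nothing was optimised in a solvent model: the gas-phase geometries are kept, and the energy in such a model is computed on them as they are. This step's barrier is 24.4 kcal/mol in the gas phase and 23.3 kcal/mol in a conductor-like polarizable continuum model of toluene: a change of -1.1 kcal/mol. Looking at all 367 counted steps of this class, the shifts centre on a median of -0.9 kcal/mol, with eight of ten inside -1.3 kcal/mol to -0.3 kcal/mol; this step is one of the counted; it lies within that span. Turning to a further step of this class, the barrier in the gas phase less 0.9 kcal/mol serves as the estimate of the one in the conductor-like model of toluene; the margin on that is 0.6 kcal/mol, the farthest that the span runs from its median; such a margin leaves the continuum model's own error aside; more than half of the median shift is margin here (0.6 kcal/mol of 0.9 kcal/mol): the direction carries to a further step, the size much less so. Carried out on this step, the rule gives 24.4 kcal/mol less 0.9 kcal/mol, that is 23.5 kcal/mol; the calculation in the conductor-like model of toluene gives 23.3 kcal/mol, and that leaves 0.2 kcal/mol, inside the margin; with nothing taken off the gap would be 1.1 kcal/mol.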